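Student: How high is the barrier when this nitrile sulfide adds to this imine, and where on the path does the transition state lie?

Tutor: Let us take it patiently, starting at the reactant end of the path, with the two partners as they are drawn: `CCC[C:7]#[N+:9][S-:8].FC(F)(F)[N:4]=[CH2:2]>>CCC[C:7]1=[N:9][S:8][N:4](C(F)(F)F)[CH2:2]1`. Read the left side atom by atom. In the left-hand partner a propyl chain hangs on C7, C7 is joined to N9 by a triple bond, and N9 carries the sulfur atom S8. The formal charges sit there too: N9 is positive and S8 is negative. In the right-hand partner, C2 is a methylene end, joined by a double bond to N4, and N4 bears the trifluoromethyl group.

Now read the right side. Two new bonds appear there: C7-C2 forms, and S8-N4 forms. The product holds a five-membered ring. Walk round it and you meet C7, N9, S8, N4 and C2, then C7 again. Inside that ring, C2-N4 drops to a single bond, and C7-N9, drawn triple on the left, stands double on the right. The propyl chain stays on C7 and the trifluoromethyl group stays on N4.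

The step drawn here, read from left to right, is a 1,3-dipolar cycloaddition of a nitrile sulfide to an imine. This way round is one of two ways in which these two partners could add; calculation alone does not settle which way such partners take in an experiment.

Two conventions come next. The setting, unless another is named: electronic energy, B3LYP-D3(BJ)/def2-SVP, the gas phase, with a barrier measured from the complex of the two partners. Charges are IAO charges and bond orders are Wiberg bond orders in the IAO basis.

Keep your eye on two atom pairs along the way: C7 with C2, and S8 with N4. These are the atoms of the two new bonds. 3% of the way along the stretch of the path in which the bonds change, the electronic energy at B3LYP-D3(BJ)/def2-SVP in the gas phase lies 9.4 kcal/mol above the complex of the two partners; C7-C2 measures 2.59 Å (bond order 0.07), S8-N4 measures 2.93 Å (0.07).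

That brings us to your second question: where does the transition state lie? 35% of the stretch of the path in which the bonds change lies before the transition state. How far have the two forming bonds changed at that place? At the transition state the two forming bonds stand, on average, at 31% of their change in bond order; under 40% counts as early and over 60% as late, so it is early; the per cent of the stretch measures something else, the place on the way.

And now your other question: how high is that transition state? The calculation gives a 14.5 kcal/mol barrier at B3LYP-D3(BJ)/def2-SVP in the gas phase, in electronic energy, above the complex of the two partners. Right beside it stands an 18.2 kcal/mol barrier at ωB97M-V/def2-TZVP//B3LYP-D3(BJ)/def2-SVP in the gas phase, in electronic energy, above the complex of the two partners. Along the path the bonds change in one stage.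

Now look again at C7-C2 and S8-N4. 74% of the way along the stretch of the path in which the bonds change, the electronic energy at B3LYP-D3(BJ)/def2-SVP in the gas phase lies 3.8 kcal/mol below the complex of the two partners; C7-C2 measures 1.56 Å (bond order 0.92), S8-N4 measures 2.28 Å (0.64).

The point at 74% of that stretch is not the path's end: its energy stands 19.2 kcal/mol above the minimum at the product end of the path. For the step as drawn, the calculation finds a -23.0 kcal/mol reaction energy at B3LYP-D3(BJ)/def2-SVP in the gas phase, in electronic energy, between the minima at the two ends of the path. B3LYP-D3(BJ)/def2-SVP puts this step's reaction energy too high: on the same geometries ωB97M-V/def2-TZVP gives -32.6 kcal/mol.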